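`COC(=O)c1ccc(/[CH:5]=[CH:6]/[CH2:8][N:1]=[N+:4]=[N-:9])cc1`

Bonds to make and break: N9-C5 forms and N1-C8 breaks, in this drawing: `COC(=O)c1ccc(/[CH:5]=[CH:6]/[CH2:8][N:1]=[N+:4]=[N-:9])cc1>>COC(=O)c1ccc([C@@H:5]([CH:6]=[CH2:8])[N:9]=[N+:4]=[N-:1])cc1`.

The step drawn here, read from left to right, is a [3,3]-sigmatropic shift of an allylic azide (Winstein rearrangement).

Notes on the reactant. It is a benzene ring with two groups para to each other: a methyl ester on one side, and on the other a three-carbon chain that ends in the azide. C5 is the chain carbon bonded to the ring. It bears one hydrogen and is joined through the double bond C6-C5, drawn trans, to C6, which also bears one hydrogen. C8 is a methylene carbon bonded to C6 and to N1. The azide runs N1, N4, N9: N1 sits on C8, N4 carries the formal plus charge, and N9 is the end nitrogen with the formal minus charge. Read along the chain, the atoms go C5, C6, C8, N1, N4, N9, six atoms in a row, and the two end atoms are the pair that bond.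

Now what is new in the product. C8-C6 rises to a double bond, which leaves C8 as a methylene end on a vinyl group, and C6-C5 drops to a single bond. C5 now bears the ring, one hydrogen, C6 and N9: four different groups, a stereocentre, drawn as one enantiomer. N9 is now the azide nitrogen on carbon, and N1 is the end nitrogen with the formal minus charge.

Measured from the reactant at its lowest located minimum, the two barriers share one level, B3LYP-D3(BJ)/def2-SVP in the gas phase, which also gave geometries and harmonic frequencies; in this class one molecule passes through the saddle point.

Zero-point energy is what a molecule's vibrations keep at absolute zero; a barrier takes in its change from starting point to saddle point.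

This step's barrier is 25.7 kcal/mol in electronic energy and 24.3 kcal/mol with zero-point energy: a correction of -1.4 kcal/mol.

Over 71 counted steps of the class: a median correction of -1.4 kcal/mol, -1.6 kcal/mol to -1.1 kcal/mol for four in five; this step's correction lies inside that range.

With only the electronic barrier of a further step in hand: take off 1.4 kcal/mol, keep 0.3 kcal/mol as margin; at least four of five counted steps lay inside.

On this step the rule predicts 24.3 kcal/mol, the calculation finds 24.3 kcal/mol, 0.0 kcal/mol away, inside the margin.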